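Four bonds to track in `[BH3-:8][NH3+:6].N#Cc1cccc([C:9](C(F)(F)F)=[O:1])c1>>[BH2:8][NH2:6].N#Cc1cccc([C@@H:9](C(F)(F)F)[OH:1])c1`: H6-O1 and H8-C9 have to be made, H6-N6 and B8-H8 have to be broken. The step drawn here, read from left to right, is a transfer of two hydrogens from an amine borane to a carbonyl group.

Left side first. In `[BH3-:8][NH3+:6]` boron and nitrogen are bonded to each other, B8 carries a formal minus and N6 a formal plus. H8 is one of the three hydrogens on B8, and H6 is one of the three on N6. In `N#Cc1cccc([C:9](=[O:1])C(F)(F)F)c1` C9 is the carbonyl carbon, double-bonded to O1, and it also carries the trifluoromethyl group and the aryl ring. The cyano group stands meta to the carbonyl group on the benzene ring. Neither the cyano group nor the trifluoromethyl group has a bond among the four, and the ring keeps all of its bonds as drawn.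

Now the right side. The products are `[BH2:8][NH2:6]` and `N#Cc1cccc([C@H:9]([OH:1])C(F)(F)F)c1`. The hydrogen on boron has gone to carbon and the hydrogen on nitrogen has gone to oxygen, so both hydrogens leave neighbouring atoms of the amine borane and land on neighbouring atoms of the carbonyl group. B8 and N6 stay bonded, and each of them holds two hydrogens in the drawing. C9-O1 drops to a single bond. C9 then bears four different groups: the former H8, the oxygen, the trifluoromethyl group and the ring.

For what comes next, unless something else is named, an energy here is an electronic energy at B3LYP-D3(BJ)/def2-SVP in the gas phase, and a barrier is counted from the complex of the two partners. Bond orders are Wiberg bond orders in the IAO basis and charges are IAO charges.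

The atoms to watch are H6 and H8. In the calculation, at 1% of the stretch of the path in which the bonds change the electronic energy at B3LYP-D3(BJ)/def2-SVP in the gas phase is 2.9 kcal/mol above the complex of the two partners, with H6-O1 at 1.79 Å (bond order 0.07), H8-C9 at 2.06 Å (0.06), H6-N6 at 1.03 Å (0.83), B8-H8 at 1.23 Å (0.88).

H6 is the atom shared by two of the four bonds. Do H6-O1 and H6-N6 change together or one after the other? Along the path H6-O1 and H6-N6 change together. In figures, H6-O1 is half changed at 52% of the stretch of the path in which the bonds change, and H6-N6 is half changed at 53% of that stretch. Now H8, the atom shared by the other two bonds. For this pair, B8-H8 is half changed at 45% of that stretch, and H8-C9 is half changed at 47% of that stretch.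

Where does the transition state lie? The transition state lies at 43% of that stretch. How high does it stand? The calculation gives a barrier of 6.0 kcal/mol in electronic energy above the complex of the two partners at B3LYP-D3(BJ)/def2-SVP in the gas phase. Beside it stands a barrier of 9.4 kcal/mol in electronic energy above the complex of the two partners at ωB97M-V/def2-TZVP//B3LYP-D3(BJ)/def2-SVP in the gas phase.

How far have the bonds come at that saddle point? Judged by how far the bond changes have come at the transition state, 33% on average (under 40% early, over 60% late), the transition state is early; the per cent of the stretch says where it lies on the way, which is another measure. Which of the bonds at H6 and H8 have come further there? At the transition state, H6-O1 is less advanced than H8-C9, and at the transition state, H6-N6 is less advanced than H8-C9. B8-H8 is further along than H6-O1 at the transition state, and B8-H8 is further along than H6-N6 at the transition state. For the pair at H6, at the transition state, H6-O1 and H6-N6 are about equally far along.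

Back on H6 and H8, at 43% of the stretch of the path in which the bonds change the electronic energy at B3LYP-D3(BJ)/def2-SVP in the gas phase is 6.0 kcal/mol above the complex of the two partners, with H6-O1 at 1.46 Å (bond order 0.23), H8-C9 at 1.43 Å (0.38), H6-N6 at 1.11 Å (0.67), B8-H8 at 1.35 Å (0.54). The point at 43% of that stretch is not the path's end: its energy stands 28.3 kcal/mol above the minimum at the product end of the path. Across the path the calculation finds a -22.3 kcal/mol reaction energy in electronic energy between the minima at the two ends of the path at B3LYP-D3(BJ)/def2-SVP in the gas phase.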